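`Fc1ccccc1[C@@H:8]([C:5]#[CH:9])[O:4][CH:2]=[CH2:1]`

The carbon C8 in `Fc1ccccc1[C@@H:8]([C:5]#[CH:9])[O:4][CH:2]=[CH2:1]` carries four groups: a hydrogen, an ortho-fluorophenyl ring, an ethynyl group made of C5 and C9, and the ether oxygen O4. On the far side of O4 sits a vinyl group, with C2 bonded to the oxygen and C1 as its methylene end. C9 is the terminal alkyne carbon and bears one hydrogen. Reading along the skeleton gives an open chain of six atoms: C1, C2, O4, C8, C5, C9. Its two ends, C1 and C9, are both carbons of multiple bonds, and the one single bond between C8 and O4 stands in the middle of the chain.

The reaction as drawn is `Fc1ccccc1[C@@H:8]([C:5]#[CH:9])[O:4][CH:2]=[CH2:1]>>Fc1ccccc1[CH:8]=[C:5]=[CH:9][CH2:1][CH:2]=[O:4]`. Start at the two ends of the chain: C1-C9 forms, and this is the one new carbon-carbon bond. In the middle, O4-C8 breaks, and that is the one bond lost. On the vinyl side, C2-O4 rises to a double bond and C1-C2 drops to a single bond, so the vinyl ether has turned into an aldehyde, with C1 as the methylene group next to the carbonyl carbon. On the alkyne side, C8-C5 rises to a double bond and C5-C9 drops to a double bond, so the alkyne has turned into an allene made of C8, C5 and C9 in a row. The fluorophenyl ring stays on C8, and none of its bonds changes as drawn. A count of hydrogens shows that none moves: C8, C9 and C2 bear one each on both sides, and C1 bears two on both sides. At the saddle point the reacting atoms form a ring of six atoms.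

Each number in a solvent rests on single points at the gas-phase geometries, in electronic energy at B3LYP-D3(BJ)/def2-SVP, and is set against the gas phase; the barrier is counted from the minimum at the reactant end of the path; up to 0.5 kcal/mol counts as about the same. The calculation finds a barrier of 22.3 kcal/mol in the gas phase. For acetonitrile, the conductor-like model lowers the barrier by 0.1 kcal/mol; SMD lowers it by 0.3 kcal/mol: both count as about the same as in the gas phase. For toluene, the conductor-like model leaves the barrier unchanged to the tenth of a kcal/mol; SMD lowers it by 0.7 kcal/mol: the first counts as about the same as in the gas phase. In the conductor-like model the barrier comes out about the same in acetonitrile and in toluene: 0.1 kcal/mol apart. Charges are IAO charges. The labelled atoms are the vinyl carbons C1 and C2, the ether oxygen O4, the ring-bearing carbon C8 and the alkyne carbons C5 and C9, and at them C1-C9 forms, O4-C8 breaks, C2-O4 and C8-C5 each rise to a double bond, C1-C2 drops to a single bond and C5-C9 drops to a double bond. At the transition state the labelled atoms bear about as much charge, signs aside, as at the reactant end of the path. Take 100 steps computed alike whose labelled atoms bear about as much charge, signs aside, at the transition state: acetonitrile in the conductor-like model lowers the barrier in 51 of them, leaves it about the same in 33 and raises it in 16; this step is among the 33 with about the same barrier; in SMD acetonitrile leaves this step's barrier about the same.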